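Look at the groups around the reacting atoms in `C(N(c1[c:4]c(c(OC)cc1)O/C=C/CC)C(=O)N[C@@H](C)c1ccccc1)[CH:5]=[CH2:1]>>c1cc([C@@H](NC(N2c3ccc(OC)c([c:4]3[C@H:5]([CH2:1])C2)O/C=C/CC)=O)C)ccc1`. C4 is the radical carbon of the aryl ring, and it sits between two substituted ring carbons: one bears the nitrogen, the other the butenyloxy group, with the methoxy group on the next carbon along. That nitrogen also carries the allyl group and a carbonyl group, whose second nitrogen holds the chiral phenylethyl group. In the allyl group, C5 is the inner alkene carbon, joined to the methylene next to the nitrogen, and C1 is the terminal one. In kind, the step is a five-membered ring closure by an aryl radical onto an allyl group. Reading the two sides against each other, C5-C4 forms, C1-C5 becomes a single bond, and the product has its radical on C1, outside the new ring. No bond breaks as drawn. The allyl double bond is the one to measure: the calculation finds C1-C5 measuring 1.32 Å at the path's start. How close do C4 and C5 stand at the saddle point, and how much has the alkene bond stretched there? The calculation returns C5-C4 of length 2.34 Å at the saddle, next to C1-C5 at 1.34 Å at the transition state. For the new ring, the optimised structure shows C5-C4 of length 1.52 Å at the product end, alongside C1-C5 at 1.49 Å at the product end of the path. Two questions are open: what is the barrier, and how far down does the step finish? Behind both geometries and energies stands OrbMol v2, a neural network potential. For the energies, counting starts at the minimum at the start of the path, in gas-phase electronic energy. This step has a barrier of 3.0 kcal/mol. Across the whole step there is a -34.8 kcal/mol reaction energy between the minima at either end. The path was traced from a single starting conformer. The potential was fitted to ωB97M-V with def2-TZVPD.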